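`C[Si](C)(C)/[CH:5]=[CH:3]/[CH2:9][B:8](Cl)Cl>>C[Si](C)(C)[C@H:5]([CH:3]=[CH2:9])[B:8](Cl)Cl`

`Fc1c(F)c(F)c(/[CH:5]=[CH:3]/[CH2:9][B:8](Cl)Cl)c(F)c1F>>Fc1c(F)c(F)c([C@H:5]([CH:3]=[CH2:9])[B:8](Cl)Cl)c(F)c1F`

Each of the two reactions drawn here, read from left to right, is a 1,3-borotropic shift of an allylboron compound.

The single change between the two structures is the group on C5. The trimethylsilyl member has a silicon atom with three methyl groups there. The pentafluorophenyl member has a six-membered benzene ring with five fluorine atoms, joined to C5 through its one ring carbon that bears no fluorine. The rest of the two starting molecules is drawn alike.

Each starting molecule is an allyl dichloroborane. The methylene carbon C9 holds the boron atom B8, and B8 also carries two chlorine atoms. C9 is joined by a single bond to C3, and C3 is joined by a double bond to C5.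

The same atoms react in both members. The bond B8-C5 forms and the bond B8-C9 breaks. C3-C5 drops to a single bond, and C9-C3 rises to a double bond.

The varied group takes part in none of these bond changes. It is attached directly to C5, the carbon at which the new bond to boron forms.

Each product is again an allyl dichloroborane, now with a vinyl group made up of C3 and the methylene end C9. C5 carries one hydrogen, the vinyl group, the dichloroboryl group and the varied group, and it is drawn as a stereocentre.

Either member's barrier starts from the reactant at its lowest located minimum; a gap is called only where it is larger than 1.0 kcal/mol; each structure is the one optimised in the gas phase, and the solvent model is laid on it by a single point; electronic energy and the level B3LYP-D3(BJ)/def2-SVP hold for every barrier here.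

The trimethylsilyl member's barrier stands at 21.2 kcal/mol and the pentafluorophenyl member's at 26.7 kcal/mol in the gas phase, a gap of 5.5 kcal/mol with the trimethylsilyl member as the lower.

The barriers in a conductor-like polarizable continuum model of acetonitrile are 18.4 kcal/mol for the trimethylsilyl member and 24.0 kcal/mol for the pentafluorophenyl member: the two lie 5.6 kcal/mol apart, and the trimethylsilyl member has the lower barrier.

With the change of medium the trimethylsilyl member's barrier moves by -2.8 kcal/mol and the pentafluorophenyl member's by -2.7 kcal/mol: the gap (the pentafluorophenyl member's barrier less the trimethylsilyl member's) goes from +5.5 kcal/mol to +5.6 kcal/mol and so moves by 0.1 kcal/mol.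

Taking the counted pairs of the class together, 90 pairs of 91 reactions, the sizes of the moves have these medians: 0.5 kcal/mol for a barrier, 0.2 kcal/mol for a gap; for eight of ten gaps the move is 0.4 kcal/mol or less; 56 of the pairs have a gap that is called in the gas phase: in the conductor-like model of acetonitrile the order is kept in 54 of these, turned round in none and too close to call in 2; the count holds this pair too.

For a further pair of this class, the gap in the conductor-like model of acetonitrile is usually found within 0.4 kcal/mol of the gap in the gas phase; a barrier by itself moves by 0.5 kcal/mol in the median, at least twice as far as a gap (0.2 kcal/mol); the 0.4 kcal/mol comes from the spread of the gaps' moves and holds nothing of the error of the continuum model.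

For this pair the gap's move is 0.1 kcal/mol: within the 0.4 kcal/mol of eight in ten; the pair's order holds: the trimethylsilyl member has the lower barrier in the gas phase and in the conductor-like model of acetonitrile.

How often such an estimate holds was counted on some computed cases of the class; for further cases it may hold less often.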